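`c1ccc(-c2cn[c:4]([N:1]=[N+:2]=[N-:7])[n:5]c2)cc1>>c1ccc(-c2cn[c:4]3[n:1][n:2][n:7][n:5]3c2)cc1`

`Fc1c(F)c(F)c(-c2cn[c:4]([N:1]=[N+:2]=[N-:7])[n:5]c2)c(F)c1F>>Fc1c(F)c(F)c(-c2cn[c:4]3[n:1][n:2][n:7][n:5]3c2)c(F)c1F`

The pair shown is made of two reactions of a single class: each time, from left to right as drawn, an azide-tetrazole ring closure.

Both the phenyl member and the pentafluorophenyl member are built on a six-membered pyrimidine ring, and in both the reacting part is the same. On the left-hand side of each reaction stands one molecule with an open azide: a chain of three nitrogens on ring carbon C4, joined through N1, with N2 in the middle and N7 at the free end. C4 sits between the two ring nitrogens, and one of these is N5. The azide is drawn with a plus charge on N2 and a minus charge on N7.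

On the right-hand side stands one molecule again, drawn with no formal charges. The three azide nitrogens are part of a five-membered tetrazole ring made up of C4, N1, N2, N7 and N5, and this ring shares C4 and N5 with the pyrimidine. The bond that the right-hand side has and the left-hand side lacks is N5-N7, which ties the free end of the chain to the ring nitrogen. No bond is gone as drawn. C4-N1 gains double-bond character.

The one changed group is the aryl ring on the pyrimidine carbon opposite C4: a plain phenyl ring in the phenyl member, and a ring with fluorine on all five free carbons in the pentafluorophenyl member. On both sides of each reaction it stands further off, neither on an atom whose bonds change nor next to one, with one ring carbon between its point of attachment and N5.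

The structures of reactants and products were optimised once, at B3LYP-D3(BJ)/def2-SVP, and both levels use them; lower means further towards the negative; at 1.0 kcal/mol or less apart, two reaction energies are too close to call; the reaction energies compared are electronic ones, for the gas phase; one definition serves both members: right-hand side less left-hand side, taken between the reactant and the product, each at its lowest located minimum.

At B3LYP/def2-SVP, 6.9 kcal/mol is computed as the reaction energy of the phenyl member, 8.3 kcal/mol as that of the pentafluorophenyl member; the phenyl member's reaction energy is the lower of the two, by 1.4 kcal/mol.

The reaction energies at B3LYP-D3(BJ)/def2-SVP are 6.1 kcal/mol (the phenyl member) and 7.4 kcal/mol (the pentafluorophenyl member); the phenyl member's reaction energy is the lower of the two, by 1.3 kcal/mol.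

Run the pentafluorophenyl member's reaction forwards and the phenyl member's backwards, on paper: the energy of that exchange is the pentafluorophenyl member's reaction energy less the phenyl member's.

The shifts from B3LYP/def2-SVP to B3LYP-D3(BJ)/def2-SVP are -0.8 kcal/mol (the phenyl member) and -0.9 kcal/mol (the pentafluorophenyl member): the difference goes from +1.4 kcal/mol to +1.3 kcal/mol, a change of 0.1 kcal/mol.

Within the class (447 counted pairs from 391 reactions), the median shift of a reaction energy is 0.7 kcal/mol in size, the median change of a difference 0.1 kcal/mol; eight in ten differences change by 0.1 kcal/mol or less; ranking is possible at B3LYP/def2-SVP for 166 pairs: at B3LYP-D3(BJ)/def2-SVP the ranking comes out the same in 159, opposite in none, too close to call in 7; this pair is one of the pairs counted for the class.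

If a pair is a new one of this class, take the difference as it stands at B3LYP/def2-SVP and use that value at B3LYP-D3(BJ)/def2-SVP: eight pairs out of ten stay within 0.1 kcal/mol; the ranking is kept in 159 of 166 ranked pairs; one reaction energy alone shifts by 0.7 kcal/mol in the median, at least double the 0.1 kcal/mol of a difference; whether either level is right in itself, these counts do not say.

Carried over unchanged, this pair's difference would be off by 0.1 kcal/mol, within the 0.1 kcal/mol allowed; at B3LYP/def2-SVP as at B3LYP-D3(BJ)/def2-SVP, the lower reaction energy belongs to the phenyl member.

How often such an estimate holds was counted on some computed cases of the class; for further cases it may hold less often.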